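`C/[N:7]=[CH:6]/[CH:8]=[N+:4]=[N-:1]>>C[n:7]1[cH:6][cH:8][n:4][n:1]1`

`C/[N:7]=[CH:6]/[C:8](F)=[N+:4]=[N-:1]>>C[n:7]1[cH:6][c:8](F)[n:4][n:1]1`

Read from left to right, both reactions drawn here are of one class: each is a ring closure of an alpha-diazoimine to a 1,2,3-triazole.

The single change between the two structures is the group on C8: the hydrogen member carries a hydrogen atom there, the fluoro member a fluorine atom. Otherwise the two reactants are drawn alike, as open chains. A methyl group stands on N7, N7 is double-bonded to C6, C6 is single-bonded to C8, and C8 carries the diazo unit, with formal charges of plus on N4 and minus on the end atom N1. In both members one new bond, N7-N1, closes a five-membered ring of N7, C6, C8, N4 and N1. No bond breaks as drawn. N7-C6 and C8-N4 drop to single bonds, and C6-C8 rises to a double bond. The changed group stands outside the new bond: its carbon, C8, is one end of C6-C8, and the neighbours of C8, namely C6 and N4, are bonded to N7 and N1. Each product is an uncharged triazole with the methyl group on N7, and the group on C8 stays in place.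

Both members' barriers are counted from the reactant at its lowest located minimum; electronic energy and the gas phase hold for every barrier here; each structure is the one optimised at B3LYP-D3(BJ)/def2-SVP, whatever the level of its energy; which barrier is the lower is said only for gaps over 1.0 kcal/mol.

The hydrogen member's barrier stands at 12.2 kcal/mol and the fluoro member's at 9.5 kcal/mol at M06-2X/def2-TZVP; the fluoro member's is the lower by 2.7 kcal/mol.

At ωB97M-V/def2-TZVP, the hydrogen member has a barrier of 9.7 kcal/mol and the fluoro member one of 7.9 kcal/mol; the gap is 1.8 kcal/mol, and the lower barrier is the fluoro member's.

With the change of level the hydrogen member's barrier moves by -2.5 kcal/mol and the fluoro member's by -1.6 kcal/mol; the gap between the two, counted as the fluoro member's barrier less the hydrogen member's, changes from -2.7 kcal/mol to -1.8 kcal/mol, by 0.9 kcal/mol.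

Taking the counted pairs of the class together, 31 pairs of 31 reactions, 2.5 kcal/mol is the median size of a barrier's move and 0.5 kcal/mol that of a gap's; eight of ten gaps move by 0.8 kcal/mol or less; the order that is called at M06-2X/def2-TZVP, in 18 pairs, stands at ωB97M-V/def2-TZVP in 14, is turned round in none and is too close to call in 4; this pair is one of those counted.

As for a further pair of this class, the gap at ωB97M-V/def2-TZVP is estimated as the gap at M06-2X/def2-TZVP, plus or minus 0.8 kcal/mol in eight cases of ten; the barriers themselves move at least twice as far: 2.5 kcal/mol in the median against 0.5 kcal/mol; these numbers are on the change of level alone, not on how true either level is.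

This pair's gap moves by 0.9 kcal/mol, beyond the 0.8 kcal/mol that eight of ten keep; and the order stands: the lower barrier is the fluoro member's at M06-2X/def2-TZVP and at ωB97M-V/def2-TZVP.

How often such an estimate holds was counted on some computed cases of the class; for further cases it may hold less often.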